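`C=[CH:6][OH:4].C[C:3](C)=[CH:8]N`

C6 of `C=[CH:6][OH:4]` carries the hydroxyl oxygen O4 and is double-bonded to a methylene end. In `C[C:3](C)=[CH:8]N`, C3 carries two methyl groups and C8 carries an amino group and one hydrogen, with a double bond joining C3 and C8. The step as drawn is `C=[CH:6][OH:4].C[C:3](C)=[CH:8]N>>C=[CH:6][C:3](C)(C)[C@H:8](N)[OH:4]`.

Reading across the arrow, C3-C6 forms and C8-O4 forms, C6-O4 breaks, and C3-C8 drops to a single bond. The oxygen has changed carbons: it has gone from C6 to C8, the carbon with the amino group. C6 keeps its methylene end and is now attached to C3.

The saddle point of this step and the minima on both sides were optimised at B3LYP-D3(BJ)/def2-SVP in the gas phase. At the saddle point the reacting atoms C3, C6, O4 and C8 form a ring of four atoms. Every other level here is a single point on those geometries.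

How high does this saddle point stand? Barriers are counted from the separated molecules; unless something else is named they are given in electronic energy, in the gas phase, at B3LYP-D3(BJ)/def2-SVP. The calculation finds for this step a barrier in electronic energy above the separated molecules at B3LYP-D3(BJ)/def2-SVP in the gas phase that comes to 50.9 kcal/mol.

The next level keeps the basis set of the geometry's own level. What does B3LYP/def2-SVP give as a single point? The step comes out with a barrier in electronic energy above the separated molecules at B3LYP/def2-SVP//B3LYP-D3(BJ)/def2-SVP in the gas phase that comes to 57.7 kcal/mol.

The level after that has another functional and another basis set. What does ωB97M-V/def2-TZVP give for the same saddle point? Its single point yields a barrier in electronic energy above the separated molecules at ωB97M-V/def2-TZVP//B3LYP-D3(BJ)/def2-SVP in the gas phase that comes to 52.9 kcal/mol.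

How far does each of these two numbers lie from the one at the geometry's own level, taken in the same order? Going from B3LYP-D3(BJ)/def2-SVP to B3LYP/def2-SVP//B3LYP-D3(BJ)/def2-SVP, in electronic energy in the gas phase, raises the barrier, counted from the separated molecules, by 6.9 kcal/mol. For the second single point, going from B3LYP-D3(BJ)/def2-SVP to ωB97M-V/def2-TZVP//B3LYP-D3(BJ)/def2-SVP, in electronic energy in the gas phase, raises the barrier, counted from the separated molecules, by 2.0 kcal/mol.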